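A: We start at the reactant end of the path, with `COC(OC)c1ccc[n:4][c:1]1[N:3]=[N+:5]=[N-:8]`. C1 sits in a six-membered ring, is bonded to the ring nitrogen N4, and carries the azide chain, whose atoms run N3, N5, N8. N5 bears the formal plus charge and N8 the formal minus charge. N4 is bonded to C1 and to one further ring carbon, and N8 is bonded to N5 alone. The other ring neighbour of C1 carries a carbon with two methoxy groups.

B: And where does the step lead?

A: The whole step as drawn is `COC(OC)c1ccc[n:4][c:1]1[N:3]=[N+:5]=[N-:8]>>COC(OC)c1ccc[n:4]2[c:1]1[n:3][n:5][n:8]2`. As drawn, from left to right, this step is an azide-tetrazole ring closure.

B: Which bond forms?

A: N4-N8 forms, between the ring nitrogen and the terminal atom of the chain. N3 keeps C1 and N5 as its neighbours, and N8 ends up bonded to N5 and N4.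

B: What does that do to the ring count?

A: The product has a five-membered ring fused to the six-membered ring. C1-N3 and N5-N8 are part of the new ring as well. The carbon with the two methoxy groups stands on the same ring carbon in both structures.

B: Then the open questions. How high is the barrier? Where along the path does the transition state lie? In how many stages do the bonds change? And how do the two ends of the path stand against each other?

A: Two conventions come first. By bond order is meant the Wiberg bond order in the IAO basis. Unless something else is named, an energy here is an electronic energy at B3LYP-D3(BJ)/def2-SVP in the gas phase, and a barrier is counted from the minimum at the reactant end of the path.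

B: Take the transition state. Where is it?

A: The transition state comes at 47% of the stretch of the path in which the bonds change. Judged by how far the bond changes have come, the transition state is early.

B: What is there to look at in the molecule at that point?

A: The gap between N4 and N8, the atoms of the new bond. At 47% of the stretch of the path in which the bonds change the electronic energy at B3LYP-D3(BJ)/def2-SVP in the gas phase is 20.3 kcal/mol above the minimum at the reactant end of the path, with N4-N8 at 1.99 Å (bond order 0.44).

B: And the height of the saddle point?

A: The climb comes out as a 20.3 kcal/mol barrier in electronic energy above the minimum at the reactant end of the path at B3LYP-D3(BJ)/def2-SVP in the gas phase. Beside it stands a 19.9 kcal/mol barrier in electronic energy above the minimum at the reactant end of the path at ωB97M-V/def2-TZVP//B3LYP-D3(BJ)/def2-SVP in the gas phase.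

B: How do the bonds go through the stretch?

A: Along the path the bonds change in one stage.

B: Where does N4-N8 pass the middle of its change?

A: N4-N8 is half changed at 60% of the stretch of the path in which the bonds change.

B: Past that, what is there to look at?

A: The same pair, N4 and N8, at the next point along the stretch. At 76% of the stretch of the path in which the bonds change the electronic energy at B3LYP-D3(BJ)/def2-SVP in the gas phase is 15.3 kcal/mol above the minimum at the reactant end of the path, with N4-N8 at 1.68 Å (bond order 0.81). The point at 76% of that stretch is not the path's end: its energy stands 14.4 kcal/mol above the minimum at the product end of the path. The step carries a 0.9 kcal/mol reaction energy in electronic energy between the minima at the two ends of the path at B3LYP-D3(BJ)/def2-SVP in the gas phase. With the geometries unchanged, a better level, ωB97M-V/def2-TZVP, gives this step a reaction energy of -4.9 kcal/mol. In electronic energy the step is therefore downhill, not uphill.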